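Student: How high is the barrier when `CC(O)[NH:8][C:6](=O)[CH:9](C)O` splits into `CCO` and `CC(O)N=C=O`, and what does the saddle point look like?

Tutor: Let us begin with somebody who had only the drawings. The forecaster thought at once of a hydrogen shift inside a small ring, tied to the loss of a carbon-carbon bond. The forecaster reasoned that such a four-centre transfer should be costly, since the orbital overlap in the small ring would be poor. It reasoned that the hydroxyl group on C9 could steady that carbon a little as it takes up the hydrogen. The forecaster argued that the lone pair on N8 should help by pushing toward C6. With these aids counted in, the forecaster expected the barrier to be of the kind usual for four-centre shifts. The forecaster judged that the bonds made would roughly pay for the bonds lost, so it expected a central transition state. From that it inferred that C9-C6 should be clearly stretched and that N8-H8 should be partly broken.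

Now the structures themselves, in labelled form: `CC(O)[NH:8][C:6](=O)[CH:9](C)O>>C[CH2:9]O.CC(O)[N:8]=[C:6]=O`. In the reactant H8 sits on N8, N8 is bonded to the carbonyl carbon C6, and C6 is bonded to C9, which carries a methyl and a hydroxyl group. Comparing reactant and products, N8-H8 breaks, C9-C6 breaks and C9-H8 forms. In the isocyanate product N8-C6 rises to a double bond. The four atoms H8, N8, C6 and C9 make up the ring of the transition state.

For the geometry of that ring the calculation gives C9-H8 at 1.41 Å and N8-H8 at 1.34 Å and C9-C6 at 1.94 Å at the transition state. To judge what these distances mean for the bonding we need a convention: charges are IAO charges and bond orders are Wiberg bond orders in the IAO basis, at B3LYP-D3(BJ)/def2-SVP on the data set's geometries. On that footing the calculation gives a C9-H8 bond order of 0.28 at the transition state and an N8-C6 bond order of 1.51. For the two breaking bonds, the bond order of N8-H8 at the transition state, 0.34, is smaller than that of C9-C6, 0.45. On the hydrogen and its two partners: at the transition state, N8-H8 is further along than C9-H8. As shares of the change, N8-H8 has made 62% of its change in bond order at the transition state, and C9-H8 has made 29% of its change in bond order. For the carbon-carbon bond, C9-C6 has made 52% of its change in bond order. Over the ring as a whole, on average the three forming and breaking bonds stand at 48% of their change in bond order. The charges the calculation gives are H8 with a charge of 0.32 e and C9 with a charge of -0.04 e.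

Your question about height comes next, and it needs a word on bookkeeping: energies are given in electronic energy at B3LYP-D3/TZVP in the gas phase, unless something else is named, and a barrier is counted from the reactant as the data set optimised it on its own. The RGD1 data set gives the energies, at B3LYP-D3/TZVP; ours, on the set's geometries, are the bond orders and charges, at B3LYP-D3(BJ)/def2-SVP; the set assigned the saddle point to this reaction with a trained classifier, and it reports no path followed from it at a DFT level. For the forward direction the calculation gives an 89.6 kcal/mol barrier in electronic energy at B3LYP-D3/TZVP in the gas phase (above the reactant as the data set optimised it on its own). Between the two sides it gives a reaction energy in electronic energy at B3LYP-D3/TZVP in the gas phase (between the molecules of the two sides, each as the data set optimised it on its own) that comes to 21.8 kcal/mol. At this level, the calculation puts the separate products further uphill than the forecaster's guess of a rough balance between bonds made and lost. For the way back it gives a 67.9 kcal/mol reverse barrier in electronic energy at B3LYP-D3/TZVP in the gas phase (above the separate products, each as the data set optimised it on its own).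

That leaves the comparison, item by item. On the look of the saddle point: the blind forecast that the transition state would be central holds: the saddle point is central. On the bond from nitrogen to hydrogen: the blind forecast of 1.35 Å for N8-H8 at the transition state came out 0.01 Å too long, which counts as a hit. On the carbon-carbon bond: the forecast of 2.10 Å for C9-C6 came out 0.16 Å too long. On the height: the blind forecast of 68.0 kcal/mol for the barrier in electronic energy at B3LYP-D3/TZVP in the gas phase (above the reactant as the data set optimised it on its own) came out 21.6 kcal/mol too low.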